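Let us start with the drawing on the board: `C[C:4]#[N+:7][CH-:8]/[C:5](C)=[C:1](/C(F)(F)F)[CH3:2]>>C/[CH:4]=[N:7]/[CH:8]=[C:5](/C)[C:1](C(F)(F)F)=[CH2:2]`. C4, the nitrile carbon, carries a methyl group and is triply bonded to N7, which holds the formal positive charge. N7 is joined to C8, which carries one hydrogen and the formal negative charge. C8 is joined to C5, and C5 bears a methyl group and a double bond to C1. C1 bears the trifluoromethyl group and C2, a methyl carbon that carries H2.

Comparing the two sides, we see that H2-C2 breaks and H2-C4 forms. In the same step, C2-C1 rises to a double bond, C1-C5 drops to a single bond, C5-C8 rises to a double bond and C4-N7 drops to a double bond. As drawn, from left to right, this step is a [1,6] shift of hydrogen from a methyl group, cis to the dipole on the far carbon of the vinyl group, to the nitrile carbon of a C-vinyl nitrile ylide, giving a 2-azatriene.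

We have one set of geometries here. The saddle point and the minima on both sides are optimised at B3LYP-D3(BJ)/def2-SVP in the gas phase, and every other level we use is a single point on those geometries. How high is the barrier at each level? How far does that number differ from level to level? And what separates the reactant from the product?

Unless something else is named, an energy here is an electronic energy at B3LYP-D3(BJ)/def2-SVP in the gas phase and a barrier is counted from the reactant at its lowest located minimum. We take the levels one functional after another, and begin with the differences. Set against B3LYP-D3(BJ)/def2-SVP, B3LYP/6-31G(d)//B3LYP-D3(BJ)/def2-SVP raises the barrier, counted from the reactant at its lowest located minimum, by 1.7 kcal/mol; both barriers are in electronic energy in the gas phase. Moving to a second functional, set against B3LYP-D3(BJ)/def2-SVP, M06-2X/6-31G(d)//B3LYP-D3(BJ)/def2-SVP raises the barrier, counted from the reactant at its lowest located minimum, by 2.0 kcal/mol; both barriers are in electronic energy in the gas phase. Keeping that functional and changing the basis set, set against B3LYP-D3(BJ)/def2-SVP, M06-2X/6-311+G(d,p)//B3LYP-D3(BJ)/def2-SVP raises the barrier, counted from the reactant at its lowest located minimum, by 2.7 kcal/mol; both barriers are in electronic energy in the gas phase. Then, for the third functional, set against B3LYP-D3(BJ)/def2-SVP, PBE0-D3(BJ)/def2-SVP//B3LYP-D3(BJ)/def2-SVP lowers the barrier, counted from the reactant at its lowest located minimum, by 1.6 kcal/mol; both barriers are in electronic energy in the gas phase.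

Now the barriers themselves. Passing H2 across from C2 to C4 costs an 11.6 kcal/mol barrier in electronic energy above the reactant at its lowest located minimum at B3LYP-D3(BJ)/def2-SVP in the gas phase. In the same order of levels, we next write down a 13.3 kcal/mol barrier in electronic energy above the reactant at its lowest located minimum at B3LYP/6-31G(d)//B3LYP-D3(BJ)/def2-SVP in the gas phase. Beside it go a 13.6 kcal/mol barrier in electronic energy above the reactant at its lowest located minimum at M06-2X/6-31G(d)//B3LYP-D3(BJ)/def2-SVP in the gas phase and a 14.3 kcal/mol barrier in electronic energy above the reactant at its lowest located minimum at M06-2X/6-311+G(d,p)//B3LYP-D3(BJ)/def2-SVP in the gas phase. The row ends with a 10.0 kcal/mol barrier in electronic energy above the reactant at its lowest located minimum at PBE0-D3(BJ)/def2-SVP//B3LYP-D3(BJ)/def2-SVP in the gas phase.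

We turn to the two ends of the path. Here the geometry's own level gives a reaction energy of -18.4 kcal/mol in electronic energy between the reactant and the product, each at its lowest located minimum at B3LYP-D3(BJ)/def2-SVP in the gas phase. Our next entry is a reaction energy of -19.7 kcal/mol in electronic energy between the reactant and the product, each at its lowest located minimum at B3LYP/6-31G(d)//B3LYP-D3(BJ)/def2-SVP in the gas phase. Then we have a reaction energy of -22.7 kcal/mol in electronic energy between the reactant and the product, each at its lowest located minimum at M06-2X/6-31G(d)//B3LYP-D3(BJ)/def2-SVP in the gas phase and a reaction energy of -22.4 kcal/mol in electronic energy between the reactant and the product, each at its lowest located minimum at M06-2X/6-311+G(d,p)//B3LYP-D3(BJ)/def2-SVP in the gas phase. The board closes with a reaction energy of -18.2 kcal/mol in electronic energy between the reactant and the product, each at its lowest located minimum at PBE0-D3(BJ)/def2-SVP//B3LYP-D3(BJ)/def2-SVP in the gas phase.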